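`[Rh+2:3]<-1<-2<-3<-4([O:6]C(C(C)(C)C)=[O:4])(<-[cH]5[cH-]4[cH]1[cH]3[cH]25)<-[n:1]1c(CC(C)C)c(cnc1-c1cccc[cH:5]1)C(OCC)=O`

The groups next to the metal come first, in this step around Rh3: `[Rh+2:3]<-1<-2<-3<-4([O:6]C(C(C)(C)C)=[O:4])(<-[cH]5[cH-]4[cH]1[cH]3[cH]25)<-[n:1]1c(CC(C)C)c(cnc1-c1cccc[cH:5]1)C(OCC)=O>>[Rh+2:3]<-1<-2<-3<-4<-5([c:5]6ccccc6-c6ncc(C(=O)OCC)c(CC(C)C)[n:1]56)(<-[O:6]=C([OH:4])C(C)(C)C)<-[cH]5[cH]1[cH]2[cH-]3[cH]54`

In the starting complex Rh3 holds cyclopentadienyl and pivalate. Beside these groups, N1 of a pyrimidine ring holds the metal; that ring bears an isobutyl group on the carbon next to N1, an ethyl ester on the carbon after it, and a phenyl ring on the carbon between its nitrogens.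

The energies and geometries rest on a neural network potential named OrbMol v2.

The pivalate stands on the metal through O6 and leaves O4 free, with its tert-butyl group on the far side of the carboxylate carbon, while the phenyl ring offers C5, the ring carbon that carries H5. The change drawn is a metalation of an aromatic carbon by rhodium, with the proton passed to a bound carboxylate. As drawn, Rh3-C5 and H5-O4 form, and C5-H5 breaks. At the start C5 touches Rh3, although the drawing gives no bond.

This is a single step of the cycle, from a complex treated as formed.

The drawing leaves several matters open. How far must C5 travel to reach its bonded distance, and how much of the hydrogen transfer is complete at the transition state? Does the pyrimidine stay in place, and does O6 keep its hold on the metal while O4 takes the hydrogen? How tall is the barrier, and where does the end form lie?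

Rh3-C5 passes from 2.47 Å before the step to 2.21 Å in the transition state and to 2.01 Å after the step. C5-H5 is 1.09 Å before the step and 1.26 Å in the transition structure. H5-O4 is 1.41 Å at the transition state and 0.98 Å after the step. At the transition state H5 stands between C5 and O4, while Rh3 stands beside C5. At the transition state the angle C5-H5-O4 comes to 166°. At the saddle point the angle O6-Rh3-C5 comes to 100°. Rh3-O6 comes to 2.06 Å at the saddle point, against 2.02 Å before the step and 2.13 Å after the step. Rh3-N1 keeps the value 2.12 Å from start to end. In the end form a new ring contains Rh3, N1 and C5, and the pivalic acid stands on the metal through its carbonyl oxygen O6, with the former H5 on O4. The angle N1-Rh3-C5 goes from 78° at the transition state to 80° after the step.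

The system bears a single positive charge, and the counterion was left out.

OrbMol v2 approximates ωB97M-V/def2-TZVPD, and a small network taught at that level on similar steps corrected its electronic energies. The barrier starts from the form with one free carboxylate arm, not from the chelate.

The zero is the starting form, with gas-phase electronic energy.

The path from the first minimum to the saddle point carries a 3.6 kcal/mol barrier.

The barrier comes from a single starting conformer.

The second minimum sits 18.9 kcal/mol below the first. Zero-point energy is left out of the electronic energies, and a hydrogen moves in this step.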